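Let us stand at the board and read what is drawn. The reaction as drawn is `[CH:5]#[N+:7][NH-:9].COc1ccc(/[N:2]=[CH:4]/C)cc1>>COc1ccc([N:2]2[CH:5]=[N:7][NH:9][C@H:4]2C)cc1`. Take the imine, `COc1ccc(/[N:2]=[CH:4]/C)cc1`. N2 carries a benzene ring, and that ring has a methoxy group para to N2. C4 is the other end of the double bond, and it carries a methyl group and a hydrogen atom. The other partner, `[CH:5]#[N+:7][NH-:9]`, has three heavy atoms in a chain. C5 bears one hydrogen atom and is triply bonded to N7. N7 stands in the middle with the formal positive charge and has no hydrogen atom. N9 bears one hydrogen atom and the formal negative charge.

Now we compare the two sides of the arrow. In the drawn product, `COc1ccc([N:2]2[CH:5]=[N:7][NH:9][C@H:4]2C)cc1`, C5 is joined to N2 and N9 is joined to C4, so two bonds form: C5-N2 and N9-C4. The atoms N2, C5, N7, N9 and C4 make a ring of five atoms as drawn. N2-C4 drops to a single bond. C5-N7 is drawn triple on the left and double on the right. The benzene ring stays on N2, the methyl group stays on C4, and the hydrogen atom stays on N9.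

As drawn, from left to right, this step is a 1,3-dipolar cycloaddition of a nitrile imine to an imine.

We fix our terms now. Energies are given in electronic energy at B3LYP-D3(BJ)/def2-SVP in the gas phase and a barrier is counted from the complex of the two partners, unless something else is named. By bond order is meant the Wiberg bond order in the IAO basis.

Two pairs of atoms carry the story: C5 with N2, and N9 with C4. We watch these pairs along the path, reading the distance and the bond order of each. At 1% of the stretch of the path in which the bonds change, the electronic energy at B3LYP-D3(BJ)/def2-SVP in the gas phase is 5.9 kcal/mol above the complex of the two partners, with C5-N2 at 2.39 Å (bond order 0.09), N9-C4 at 2.83 Å (0.04).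

Where does the transition state lie? 20% of the stretch of the path in which the bonds change lies before the transition state. Our other yardstick is the new bonds: early or late is judged here by the bond orders: on average the two forming bonds have come 22% of their way at the transition state (early under 40%, late over 60%), which makes it early; the place on the way, in per cent of the stretch, is a second measure.

How high is that saddle point? The calculation gives a 10.0 kcal/mol barrier above the complex of the two partners, in electronic energy at B3LYP-D3(BJ)/def2-SVP in the gas phase. Beside it stands a 10.8 kcal/mol barrier above the complex of the two partners, in electronic energy at ωB97M-V/def2-TZVP//B3LYP-D3(BJ)/def2-SVP in the gas phase.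

Which of the two new bonds has come further at that saddle point? At the transition state, C5-N2 is further along than N9-C4. Do the two bonds change together or one after the other? Along the path N9-C4 lags behind C5-N2. C5-N2 is half changed at 27% of the stretch of the path in which the bonds change, and N9-C4 is half changed at 70% of that stretch. For the profile as a whole, the path runs in two stages through a single transition state, with no minimum between them.

We look at C5-N2 and N9-C4 once more, on the other side of the saddle point. At 74% of the stretch of the path in which the bonds change, the electronic energy at B3LYP-D3(BJ)/def2-SVP in the gas phase is 14.1 kcal/mol below the complex of the two partners, with C5-N2 at 1.45 Å (bond order 0.98), N9-C4 at 2.05 Å (0.56). The path goes on beyond the point at 74% of that stretch: the energy there is still 35.5 kcal/mol above the minimum at the product end of the path. For the whole step we find a -49.6 kcal/mol reaction energy between the minima at the two ends of the path, in electronic energy at B3LYP-D3(BJ)/def2-SVP in the gas phase.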